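`c1ccc(cc1)CCC([N:2]1[CH2:3][CH2:5][N:6]([CH2:1][CH2:4]1)S(=O)(c1ccc([N+](=O)[O-])cc1)=O)=S`

A central piperazine ring is joined to two benzene rings through different linkers. N6 is bonded to a sulfonyl sulfur, which is bonded directly to a benzene ring with a nitro group at the para position, while N2 is bonded to a thiocarbonyl carbon, from which a short methylene chain runs to a terminal phenyl ring. The structure is `c1ccc(cc1)CCC([N:2]1[CH2:3][CH2:5][N:6]([CH2:1][CH2:4]1)S(=O)(c1ccc([N+](=O)[O-])cc1)=O)=S`. The step is a piperazine ring moving out of its chair. The moving part is the piperazine ring itself, C1-C4-N2-C3-C5-N6, with N2 and N6 facing each other across it and the methylene carbons C1, C4, C3 and C5 along its sides. The source of coordinates and energies is a neural network potential, OrbMol v2.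

The forecaster read the ring as a chair with two unusual nitrogens. N2 bore a thioamide, and the forecaster reasoned that its lone pair was delocalised into the carbon-sulfur double bond, leaving that nitrogen almost planar, with the sulfur and the phenylethyl chain pressing against C3 and C4 as a rigid unit. N6, only mildly pyramidal, was taken to carry its large arylsulfonyl group easily along the motion, drifting towards a pseudo-equatorial position. Against a plain carbon ring, the forecaster counted fewer hydrogen-hydrogen eclipsing contacts, but also shorter carbon-nitrogen bonds and added angle strain at the flattened N2 in the puckered transition region. The eclipsing of the C1-C4 and C3-C5 torsions was judged the main cost, staying close to the carbocyclic value and perhaps slightly under it, because the planar nitrogens already flattened that end of the ring. The twist-boat was placed a little less above the chair than in cyclohexane, as its twisting could ease the contact between the sulfur and the adjacent methylene groups and planar N2 suited a twisted ring. From these reasons the forecaster settled on a barrier and an endpoint.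

The potential mimics ωB97M-V with def2-TZVPD. From the chair the ring passes to a twist-boat. The sulfonyl-bearing end of the ring is read first. The total of the bond angles around N6 moves from about 350° through 360° at the top of the barrier to about 350°. The thiocarbonyl-bearing end comes next. In the chair the sum of the three bond angles at N2 is about 360°, at the top of the barrier 360°, in the twist-boat about 360°. The ring as a whole follows. The total pucker of the ring moves from 0.57 Å through 0.57 Å at the top of the barrier to 0.75 Å. Gas-phase electronic energy is meant, measured from the starting form. The step crosses a 10.1 kcal/mol barrier. The path was followed from one initial conformer. The second minimum sits 3.5 kcal/mol above the first. A return barrier of 6.6 kcal/mol completes the profile. The opposite chair lies beyond this step and was not computed. The forecast can now be set against these energies. On the barrier the forecaster offered 9.5 kcal/mol, which is 0.6 kcal/mol too low. For the end minus the start the guess stood at 4.5 kcal/mol, 1.0 kcal/mol too high.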